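`c1(F)c(c(-c2cccc(c2)C(F)(F)F)c(c(F)[c:3]1[NH:1][C:2](=[O:5])c1nonc1O)F)F` is case A. Start at the hydroxy group on its five-membered ring, where nitrogens flank an oxygen, and walk along: the neighbouring ring carbon holds C2, which carries O5 and N1. N1 holds H1 and C3. C3 opens a benzene ring with fluorine on four of its carbons, and the carbon opposite C3 holds another benzene ring with a trifluoromethyl group. What happens in this molecule? The step, each time, is a rotation around the bond from carbon to nitrogen in an N-aryl amide. In the form it leaves C3 of case A stands on the side of O5, and in the form it reaches H1 does. Behind coordinates and energies stands a neural network potential, OrbMol v2. And the moving part itself? C2-N1 of case A moves from 1.36 Å through 1.43 Å at the saddle point to 1.35 Å. A turn about N1-C3 of case A comes with the motion.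

`n1ccc[c:12]([NH:11][C:9](=[O:8])[C:7](c2cc(Cc3ccc(cc3)Cl)n3ccccc32)=[O:6])c1` is case B. Begin at the chlorine on its benzene ring. The carbon opposite holds a methylene, which leads into a five-membered ring fused to a six-membered ring, with nitrogen shared at the fusion. Across that five-membered ring sits C7, carrying O6 and joined to C9, which carries O8 and N11. N11 holds H11 and C12, a carbon of a pyridine ring. In the form it leaves C12 of case B stands on the side of O8, and in the form it reaches H11 does. In the form it leaves C9-N11 of case B is 1.35 Å, at the saddle point 1.44 Å, in the form it reaches 1.36 Å. Where does H11 go relative to O6? In the form it leaves the distance H11···O6 of case B is 2.0 Å, at the transition state 3.7 Å, in the form it reaches 3.8 Å. N11-C12 of case B turns as well on the way, and C9-C7 of case B turns as well on the way. The potential approximates ωB97M-V/def2-TZVPD.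

`c1c(ccc(c1)NC(=O)c1c(=O)n(-c2ccccc2)c2c(c1)C(=O)CCC2)Oc1c[c:15]([NH:14][C:18](=[O:16])[CH2:13]C2CCN(CC2)C)ncc1` is case C. Begin at the methyl group on the nitrogen of a saturated six-membered ring. The carbon opposite that nitrogen holds C13, a methylene, and C13 leads to C18, which carries O16 and N14. N14 holds H14 and C15, a pyridine carbon beside the ring nitrogen. From that pyridine an ether oxygen runs to a benzene ring, then through another amide to a fused pair of rings with a phenyl group on nitrogen. H14 and C15 of case C trade places: H14 is on the side of O16 in the form it leaves, C15 in the form it reaches. At the saddle point C18-N14 of case C comes to 1.45 Å; it is 1.38 Å in the form it leaves and 1.37 Å in the form it reaches. A turn about C13-C18 of case C comes with the motion. A turn about N14-C15 of case C comes with the motion.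

Now, how do you think the barriers rank? Gas-phase electronic energy is meant, counted from the starting minimum. You begin with a climb of 16.7 kcal/mol to the saddle point for case A. Each barrier comes from one starting conformer only. Then you meet a barrier of 22.4 kcal/mol for case B and a saddle point 11.7 kcal/mol above the start for case C. From the lowest barrier to the highest the order is case C, case A, case B. Counted from the start, the final form of case A is 2.6 kcal/mol higher. These are different molecules, so a gap in barrier need not come from the axis alone. Counted from the start, the final form of case B is 6.8 kcal/mol higher. A single way over the top was computed per molecule, and more may exist. The end of case C lies 2.9 kcal/mol above the start.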